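Nothing here is taken on trust. Both reactions as drawn: `[H]/[O+:8]=[C-:1]/[CH:12](C)OC>>CO/[C:12](C)=[CH:1]\[OH:8]` and `C[C@:2](O)(/[N:13]=[NH+:11]\[CH2-:5])[CH:3]=O>>C/[C:2](O)=[N:13]\[NH:11][CH2:5][CH:3]=O`.

Turn to the first reaction and read only what the drawing shows. What goes in is one molecule, `[H]/[O+:8]=[C-:1]/[CH:12](C)OC`. Its carbon C1 is drawn with a formal negative charge and with just two neighbours, O8 and C12. O8 is drawn with a formal positive charge, is joined to C1 by a double bond and carries a hydrogen of its own. C12 is a saturated carbon with four different partners: C1, a methyl group, a methoxy group and the hydrogen H12. I count the bonds to hydrogen one by one: three in the methyl group, three in the methoxy group, one on O8 and one on C12, eight altogether.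

Which bonds change? H12 leaves C12 and arrives on the neighbouring carbon. C12-H12 breaks. C1-H12 forms. The two carbons and the hydrogen that passes between them make a ring of three atoms at the saddle point, and O8 stands outside that ring. C12-C1 rises to a double bond, and C1-O8 drops to a single bond. The formal charges on C1 and O8 are gone in the product, `CO/[C:12](C)=[CH:1]\[OH:8]`. What is there at the end and was absent at the start is a carbon-carbon double bond. It has a hydroxyl group and H12 on one end, C1, and the methoxy and methyl groups on the other, C12. Every atom that went in is still there, and nothing has joined.

Each barrier is counted from the minimum at the reactant end of the path; all stand at ωB97M-V/def2-TZVP on geometries from B3LYP-D3(BJ)/def2-SVP in the gas phase. A frequency calculation at B3LYP-D3(BJ)/def2-SVP gives the zero-point and thermal terms; the temperature is 298.15 K. The first reaction's barrier in kcal/mol: electronic energy 15.1; with zero-point energy 12.7; enthalpy 12.5; free energy (harmonic, 1 atm) 13.1; free energy (low modes after Grimme, 1 M) 13.1.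

The second reaction also starts from one molecule, `C[C@:2](O)(/[N:13]=[NH+:11]\[CH2-:5])[CH:3]=O`. Its centre is C2, a carbon with four partners: a methyl group, a hydroxyl group, the formyl carbon C3 and the nitrogen N13. N13 is drawn with a double bond to N11. N11 carries a hydrogen and a formal positive charge, and its other neighbour is the methylene carbon C5, drawn with a formal negative charge. The bonds to hydrogen are counted the same way: three in the methyl group, one in the hydroxyl group, one on N11, two on C5 and one on C3, eight again.

Here the travelling group is the whole formyl group, its hydrogen and oxygen included. C2-C3 breaks. C5-C3 forms. The five atoms C2, N13, N11, C5 and C3 close a ring of five at the saddle point. C2-N13 rises to a double bond, and N11-N13 drops to a single bond. In the product, `C/[C:2](O)=[N:13]\[NH:11][CH2:5][CH:3]=O`, the charges on N11 and C5 are gone. C5 is a plain methylene group between N11 and the formyl carbon, and C2 keeps its methyl and hydroxyl groups next to a new carbon-nitrogen double bond. Every hydrogen of the start is still attached to the same atom at the end.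

The second reaction's barrier in kcal/mol: electronic energy 17.6; with zero-point energy 17.4; enthalpy 16.6; free energy (harmonic, 1 atm) 18.3; free energy (low modes after Grimme, 1 M) 18.3. Moving the standard state from 1 atm to 1 M leaves both free-energy barriers as they are: in each reaction one species goes in and one saddle point comes out. What is left of the last step once the standard state is set aside, about 0.0 in the first reaction and about -0.1 kcal/mol in the second, is the low modes' treatment after Grimme.

Now the two drawings next to each other. Alike: each reactant is an open chain, each is drawn with one positive and one negative formal charge on neighbouring atoms, and each is rid of both charges in its product. Each moves one group from a saturated carbon to the carbon drawn with the negative charge, and each ends with a double bond at the carbon that the group has left. Unlike: the group is a lone hydrogen in one drawing and a formyl group in the other. The hydrogen goes to the very next atom, while the formyl carbon passes over two nitrogens. One skeleton is built of carbon and oxygen alone, and the other has two nitrogen atoms along the path. The list of differences is long.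

Checked against the lists of bonds, one or more of the bonds that form or break in the first reaction end at a hydrogen atom, in the second reaction none does; both start from one molecule and end as one. A hydrogen moves in one drawing and a formyl carbon in the other, and adding zero-point energy moves the first reaction's barrier by -2.4 and the second reaction's by -0.2 kcal/mol: the first reaction's step is the lower by 2.2 kcal/mol. Bonds to hydrogen have been counted off both drawings already; above 2,500 cm-1 the first reaction has eight modes in the reactant and seven at the saddle point, the second eight and eight; in both the first count equals the number of bonds to hydrogen atoms. In the hydrogen shift, C12-H12 is the one bond to hydrogen that breaks. Divided along the line at which the count was made, of the two zero-point steps the modes above 2,500 cm-1 give -3.8 in the first reaction and -0.5 kcal/mol in the second, 3.3 kcal/mol apart, the lower in the first reaction; all other modes together give +1.4 in the first and +0.3 kcal/mol in the second. Looking past the present pair, the zero-point step is the lower where a hydrogen is among the atoms whose bonds form or break, as in 79 of 100 pairs of this kind. In the first reaction the bond to hydrogen that is being broken has lost its stiff stretch at the saddle point: that motion has become the way over the barrier; half a quantum of a stretch near 3,000 cm-1, some 4 kcal/mol, is no longer there to be paid. Now the neighbours of the hydrogen shift: among the 830 reactions from one molecule, where a hydrogen goes from carbon to carbon, the zero-point step has a median of -3.7 and its first and last tenth at -5.2 and -2.7 kcal/mol: the first reaction's, -2.4 kcal/mol, lies above the last. For the migrating formyl group, the second reaction's zero-point step, -0.2 kcal/mol, lies above the last tenth of the 206 reactions from one molecule with no hydrogen among the atoms whose bonds form or break, whose changing bonds close a ring of five: median -2.5, first and last tenth -4.4 and -0.4 kcal/mol. Hydrogen shift against formyl shift, the second reaction's barrier is the higher in both: by 2.5 kcal/mol in electronic energy and by 5.2 kcal/mol in free energy (low modes after Grimme, 1 M), a gap wider by 2.7 kcal/mol.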